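The two reactions share the diene `[CH2:1]=[CH:3]/[CH:5]=[CH:4]/Cl`, which carries a chlorine on its terminal carbon C4, while C1 at the other terminus is a methylene end. The partner is `[CH2:7]=[C:6](F)C(=O)OC` in the fluoro member and `[CH2:7]=[C:6](Br)C(=O)OC` in the bromo member: a methylene end C7 doubly bonded to C6, which bears the ester group and the halogen. The one change is fluorine against bromine, and it stands directly on C6, an atom that gains a bond. Two bonds form, C1-C7 and C4-C6, and the reacting atoms make up a ring of six atoms at the transition state. In the same step C3-C5 rises to a double bond, while C1-C3, C5-C4 and C7-C6 each drop to a single bond.

The forecaster reasoned that C6 would take up excess electron density at the transition state. The forecaster argued that bromine would handle this density better than fluorine because of its size and polarizability. The compact lone pairs of fluorine should repel a neighbouring filled orbital more strongly than those of bromine. Fluorine was also expected to donate into the alkene and raise the empty orbital of the partner, which would offset its inductive help. The size of bromine near the chlorine on C4 should erode part of this advantage, but the forecaster judged that this loss would stay limited because the C4-C6 bond should still be long. The forecaster concluded that the bromo member would have the lower barrier, and it guessed a figure for the gap.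

Unless something else is named, an energy here is an electronic energy at ωB97M-V/def2-TZVP on geometries from B3LYP-D3(BJ)/def2-SVP in the gas phase, and a barrier is counted from the separated molecules. The blind forecast that the bromo member would have the lower barrier holds: the barrier in electronic energy above the separated molecules at ωB97M-V/def2-TZVP//B3LYP-D3(BJ)/def2-SVP in the gas phase for the fluoro member, 18.3 kcal/mol, is higher than that for the bromo member, 15.9 kcal/mol. From one member to the other, the barrier in electronic energy above the separated molecules at ωB97M-V/def2-TZVP//B3LYP-D3(BJ)/def2-SVP in the gas phase of the bromo member lies 2.4 kcal/mol below that of the fluoro member. The blind forecast of 1.5 kcal/mol for the gap by which the bromo member would lie below the other, both barriers taken in electronic energy above the separated molecules at ωB97M-V/def2-TZVP//B3LYP-D3(BJ)/def2-SVP in the gas phase, came out 0.9 kcal/mol too small, which counts as a hit. For the geometry level itself, the barrier in electronic energy above the separated molecules at B3LYP-D3(BJ)/def2-SVP in the gas phase for the fluoro member, 10.7 kcal/mol, is higher than that for the bromo member, 7.8 kcal/mol.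

The halogen stands on C6. The bond to ask about next is C4-C6. C4-C6 at the transition state of the fluoro member, 2.51 Å, is shorter than that bond at the transition state of the bromo member, 2.64 Å. At the methylene end of the diene, C1-C7 at the transition state of the bromo member, 2.01 Å, is shorter than that bond at the transition state of the fluoro member, 2.05 Å. The progress of each bond comes next, and bond orders are Wiberg bond orders in the IAO basis, at B3LYP-D3(BJ)/def2-SVP. At the transition state of the fluoro member, C1-C7 is further along than C4-C6, and C1-C7 is further along than C4-C6 at the transition state of the bromo member. For the two forming bonds as a pair, the mean share of their change in bond order that the two forming bonds have made at the transition state of the fluoro member, 34%, and that at the transition state of the bromo member, 34%, are about the same. The transition state is early in both members. How evenly the two bonds change is given by the synchronicity: the synchronicity at the transition state of the fluoro member, 0.66, is larger than that at the transition state of the bromo member, 0.57. The fluoro member ends at a reaction energy of -47.4 kcal/mol in electronic energy between the separate, relaxed molecules of the two sides at ωB97M-V/def2-TZVP//B3LYP-D3(BJ)/def2-SVP in the gas phase for the fluoro member. The bromo member ends at a reaction energy of -48.4 kcal/mol in electronic energy between the separate, relaxed molecules of the two sides at ωB97M-V/def2-TZVP//B3LYP-D3(BJ)/def2-SVP in the gas phase for the bromo member.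

Does the C4-C6 distance at the transition state go along with the barrier in this pair?

In this pair the lower barrier in electronic energy above the separated molecules at ωB97M-V/def2-TZVP//B3LYP-D3(BJ)/def2-SVP in the gas phase goes with the longer C4-C6 distance at the transition state.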